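Question: how does the aldehyde hydrogen of `N[C:1](N)=[C:2](O)[CH:8]=[O:7]` travel to the diamino carbon, and what does the journey cost?

Two bonds are at stake in the drawn structures. C1-H8 forms, and C8-H8 breaks. With labels the whole change is `N[C:1](N)=[C:2](O)[CH:8]=[O:7]>>N[CH:1](N)[C:2](O)=[C:8]=[O:7]`. In the reactant `N[C:1](N)=[C:2](O)[CH:8]=[O:7]`, H8 is the hydrogen of the aldehyde group: it stands on C8, which also carries the double bond to O7. C8 is joined to C2, the carbon that bears the hydroxyl group, and C2 is joined by a double bond to C1, the carbon that bears the two amino groups. In the product `N[CH:1](N)[C:2](O)=[C:8]=[O:7]`, the former H8 stands on C1. The framework is redrawn around the shift. C2-C1 drops to a single bond, and C2-C8 rises to a double bond. C8 then holds two double bonds in a row, one to C2 and one to O7.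

H8 leaves C8 and arrives at C1, and C2 lies between these two carbons. The reacting atoms are therefore H8, C8, C2 and C1, and they form a ring of four atoms in the transition state.

Three things are open. Does the hydrogen go across in one passage, or does the path pause on the way? Where on the path does the transition state lie? How high is the barrier?

Two conventions come in here, ahead of any value. On bonding, bond orders are Wiberg bond orders in the IAO basis. On energies, unless something else is named, an energy here is an electronic energy at B3LYP-D3(BJ)/def2-SVP in the gas phase, and a barrier is counted from the minimum at the reactant end of the path.

As for the course of the passage, the path has a single stage.

Now the path itself, taken from the reactant end. The thing to look at is H8 and its distances to the two carbons between which it moves. The calculation gives that at 25% of the stretch of the path in which the bonds change the electronic energy at B3LYP-D3(BJ)/def2-SVP in the gas phase is 55.5 kcal/mol above the minimum at the reactant end of the path, with C1-H8 at 1.90 Å (bond order 0.09), C8-H8 at 1.19 Å (0.75).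

Next comes the place of the saddle point. The calculation finds that the transition state comes at 55% of the stretch of the path in which the bonds change, and judged by how far the bond changes have come, the transition state is central.

How far along are the two bonds to H8 when each reaches its own midpoint? For the bond that is given up, C8-H8 is half changed at 50% of the stretch of the path in which the bonds change. For the bond that is made, C1-H8 is half changed at 58% of that stretch.

The height of the saddle point is the next question. The calculation gives a barrier of 64.8 kcal/mol in electronic energy above the minimum at the reactant end of the path at B3LYP-D3(BJ)/def2-SVP in the gas phase. On the same geometry, the second method gives a barrier of 66.0 kcal/mol in electronic energy above the minimum at the reactant end of the path at ωB97M-V/def2-TZVP//B3LYP-D3(BJ)/def2-SVP in the gas phase.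

What remains is the product end of the stretch, where the same two distances of H8 are again the thing to look at. The calculation gives that at 97% of the stretch of the path in which the bonds change the electronic energy at B3LYP-D3(BJ)/def2-SVP in the gas phase is 49.0 kcal/mol above the minimum at the reactant end of the path, with C1-H8 at 1.15 Å (bond order 0.86), C8-H8 at 2.01 Å (0.03).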